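Which bonds change when this cobalt hydride, with its alkene held on the metal, turns into a cobalt alkyl? `[CoH:1]<-1(<-[C-]#[O+])(<-[CH2:2]=[CH:5]1CCSc1ncnc2c1cnn2Cc1ccc(cc1)Cl)(<-[C-]#[O+])<-[C-:4]#[O+]>>[Co:1]([CH2:2][CH2:5]CCSc1c2cnn(c2ncn1)Cc1ccc(Cl)cc1)(<-[C-:4]#[O+])(<-[C-]#[O+])<-[C-]#[O+]`. C5-H1 forms, and Co1-H1 and Co1-C5 pass into an agostic contact. An arrow marks a ligand atom that lends electrons to the metal, and neighbouring carbons with arrows are held side-on as one unit. The step is a hydride shift from cobalt to the inner carbon of a bound alkene. What sits on the metal? In the starting complex Co1 holds three carbon monoxide ligands. Hydrogen H1 sits on Co1 as well, and C2 and C5 form the alkene. Carbon C5 carries a side chain that ends in a sulfur-linked fused heteroaromatic group with a chlorobenzyl substituent. The source of structures and energies is OrbMol v2, a neural network potential; OrbMol v2 aims to copy ωB97M-V/def2-TZVPD, and a small network taught at that level on similar steps corrected energies and geometries alike. At the start the alkene is already lined up with the bond from Co1 to H1.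

The forecaster had the drawing, the kind of step, the method and a note on the starting form, and no number. The forecaster reasoned that H1 was a strongly donating, mobile ligand with its partner ready beside it, and judged that little reorganisation would be needed. It reasoned that the carbonyl ligands left the metal fairly electron-poor and pulled back electron density, which encouraged hydride transfer to C5, while C2 stayed on the metal and became a true alkyl carbon. It took the hydride across from C4 for only a weak competitor, which holds for back-donation but not for sigma bonding, where a hydride has a strong trans influence, and so expected C4 to shift only a little as the metal relaxed. It judged the flexible side chain too remote to add more than slight steric and inductive effects, allowed for a little extra crowding at C5, and expected a low barrier. For the electron-deficient product, with an open site on the metal, it reasoned that the new bond from C5 to H1 would stay near the metal as an agostic contact, or that the sulfur might reach in and help. It judged that trading a metal-hydrogen bond and an alkene pi bond for carbon-hydrogen and metal-carbon bonds would be mildly downhill. From a small barrier and mild exothermicity it expected a somewhat early saddle point, with C5-H1 still long and Co1-H1 only a little stretched.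

What did the calculation give? Counting starts at the first minimum, with gas-phase electronic energy. The step needs a climb of 1.5 kcal/mol to the saddle point. A single initial conformer stands behind the barrier. The forecast of 7.0 kcal/mol for the barrier turned out 5.5 kcal/mol too high. The finish faces a barrier of 8.9 kcal/mol for the way back. Counted from the start, the final form is 7.4 kcal/mol lower. The guess for end minus start, -6.0 kcal/mol, proved 1.4 kcal/mol too high. In one direction, forward or back, the barrier lies near the method's error. Zero-point energy is left out of the electronic energies, and a hydrogen moves in this step.

How far has the hydrogen travelled at the top? C5-H1 is 1.65 Å at the top and 1.17 Å at the finish, and the guess for C5-H1 at the saddle point, 1.70 Å, turned out 0.05 Å too long. Co1-H1 goes from 1.48 Å through 1.50 Å at the top to 1.75 Å; for Co1-H1 in the transition state the guess stood at 1.54 Å, 0.04 Å too long. What do the carbons do meanwhile? Co1-C5 passes from 2.23 Å through 2.14 Å at the top to 2.23 Å. Co1-C2 is 2.08 Å at the top and 1.96 Å at the finish, and C5-C2 reads 1.40 Å at the top, against 1.36 Å at the outset and 1.50 Å at the finish. What frames the moving hydrogen? The angle C2-Co1-H1 is 89° at the top, and the angle Co1-H1-C5 is 86° at the top. It is not drawn, but at the end H1 and C5 are still held by Co1, an agostic contact. And the carbonyl group on the metal? At the start C4 stands opposite H1 on Co1, and at the end it stands beside H1.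

What was left untried? Forms with the ligands rearranged were not computed. No other reactive group of the molecule was tested. The complex was computed as a singlet at all three points. The calculation did not choose which carbon ends on cobalt; the drawing set it.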